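I start with the bonds in `CO[C:6]1=[CH:2]C[CH:3]=[CH:8]1.CCC[CH:7]=[O:9]>>CCC[C@H:7]1[C@H:2]2C[C@H:3]([CH:8]=[C:6]2OC)[O:9]1`. C2-C7 has to form. C3-O9 has to form. C7-O9 drops to a single bond. C2-C6 drops to a single bond. C8-C3 drops to a single bond. C6-C8 rises to a double bond. The methoxy group stays on C6, and the propyl group stays on C7. Good, that is the bookkeeping done.

As drawn, from left to right, this step is a hetero-Diels-Alder reaction of a diene with a heterodienophile.

The transition state is exo, and its reacting atoms form a ring of six atoms.

Now my questions. How high is this saddle point? Which kind of energy do I mean when I say barrier? From which zero do I count it? I settle the convention now: energies are given in electronic energy at ωB97M-V/def2-TZVP//B3LYP-D3(BJ)/def2-SVP in the gas phase and a barrier is counted from the separated molecules, unless something else is named. On that convention, the calculation gives a 19.8 kcal/mol barrier in electronic energy above the separated molecules at ωB97M-V/def2-TZVP//B3LYP-D3(BJ)/def2-SVP in the gas phase. That is my anchor.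

I go kind by kind. Zero-point energy comes in next, and I write down a 22.2 kcal/mol barrier in electronic energy with zero-point energy above the separated molecules at ωB97M-V/def2-TZVP//B3LYP-D3(BJ)/def2-SVP in the gas phase. Enthalpy is my next kind, and it brings a 21.3 kcal/mol barrier in enthalpy above the separated molecules at ωB97M-V/def2-TZVP//B3LYP-D3(BJ)/def2-SVP in the gas phase. Free energy is the next stop, and there I have a 35.4 kcal/mol barrier in free energy (harmonic, 1 atm) above the separated molecules at ωB97M-V/def2-TZVP//B3LYP-D3(BJ)/def2-SVP in the gas phase.

In the treatment after Grimme, each vibration's entropy lies between that of a harmonic oscillator and that of a free rotor, the softer the vibration the closer to the rotor, while zero-point energy and enthalpy stay harmonic. With that treatment I note a 36.0 kcal/mol barrier in free energy (low modes after Grimme, 1 atm) above the separated molecules at ωB97M-V/def2-TZVP//B3LYP-D3(BJ)/def2-SVP in the gas phase.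

The standard state is the last thing I change in the kind of energy. Keeping the harmonic treatment, I get a 33.5 kcal/mol barrier in free energy (harmonic, 1 M) above the separated molecules at ωB97M-V/def2-TZVP//B3LYP-D3(BJ)/def2-SVP in the gas phase. With the low modes after Grimme, I get a 34.1 kcal/mol barrier in free energy (low modes after Grimme, 1 M) above the separated molecules at ωB97M-V/def2-TZVP//B3LYP-D3(BJ)/def2-SVP in the gas phase.

So far every count has started from the separated molecules. The two partners also form a complex. What happens when I put the zero there? From that complex I get a 20.6 kcal/mol barrier in electronic energy above the complex of the two partners at ωB97M-V/def2-TZVP//B3LYP-D3(BJ)/def2-SVP in the gas phase. Adding zero-point energy, I have a 22.4 kcal/mol barrier in electronic energy with zero-point energy above the complex of the two partners at ωB97M-V/def2-TZVP//B3LYP-D3(BJ)/def2-SVP in the gas phase. In enthalpy I write a 20.8 kcal/mol barrier in enthalpy above the complex of the two partners at ωB97M-V/def2-TZVP//B3LYP-D3(BJ)/def2-SVP in the gas phase. In free energy I have a 27.0 kcal/mol barrier in free energy (harmonic, 1 atm) above the complex of the two partners at ωB97M-V/def2-TZVP//B3LYP-D3(BJ)/def2-SVP in the gas phase. With the low modes after Grimme, I note a 24.9 kcal/mol barrier in free energy (low modes after Grimme, 1 atm) above the complex of the two partners at ωB97M-V/def2-TZVP//B3LYP-D3(BJ)/def2-SVP in the gas phase.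

Where does the step lead? The step ends with a reaction energy that comes to -10.6 kcal/mol in electronic energy between the minima at the two ends of the path at ωB97M-V/def2-TZVP//B3LYP-D3(BJ)/def2-SVP in the gas phase. I also record a reaction energy that comes to -7.0 kcal/mol in electronic energy between the minima at the two ends of the path at B3LYP-D3(BJ)/def2-SVP in the gas phase.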